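What does this step's barrier read in two kinds of calculation, and what carries over to a next step of the same class?

Let us take it patiently, starting with the groups that sit on the reacting atoms in the drawing: `CO[C:3]([O:8][CH2:2][C:9](c1cccnc1)=[CH2:7])=[S:6]>>CO[C:3](=[O:8])[S:6][CH2:7][C:9](c1cccnc1)=[CH2:2]`.

As drawn, from left to right, this step is a concerted [3,3] rearrangement of an O-allylic thiono compound to the S-allylic thiolo compound.

In the reactant `[CH2:7]=[C:9]([CH2:2][O:8][C:3](=[S:6])OC)c1cccnc1`, C3 is the thiono carbon: it carries a methoxy group, a double bond to S6 and a single bond to O8. O8 is bonded to the methylene carbon C2, and C2 is joined to C9. C9 carries a pyridine ring, attached through a ring carbon meta to the ring nitrogen, and a double bond to the terminal methylene carbon C7.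

At the saddle point the reacting atoms form a ring of six atoms, in a chair.

In the product `[CH2:2]=[C:9]([CH2:7][S:6][C:3](=[O:8])OC)c1cccnc1`, S6-C7 is the new bond and O8-C2 is lost. C3-O8 rises to a double bond, and S6-C3 drops to a single bond. C2-C9 rises to a double bond, which makes C2 the terminal methylene end, and C9-C7 drops to a single bond.

Electronic energies in the gas phase, barriers from the reactant at its lowest located minimum; both levels on geometries from B3LYP-D3(BJ)/def2-SVP.

This step's barrier reads 28.5 kcal/mol at B3LYP/def2-SVP and 26.4 kcal/mol at B3LYP-D3(BJ)/def2-SVP, a move by -2.1 kcal/mol.

The class's own record, 201 steps computed alike: a median move of -2.2 kcal/mol, eight of ten from -3.5 kcal/mol to -1.0 kcal/mol: this step lies inside that span.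

What carries over to a next step computed alike is the barrier at B3LYP/def2-SVP plus the class's median, with an allowance of 1.3 kcal/mol, as an estimate of the barrier at B3LYP-D3(BJ)/def2-SVP: in the class itself that held for eight of ten or more of the steps.

Left as it stands, this step's 28.5 kcal/mol at B3LYP/def2-SVP lies 2.1 kcal/mol from its barrier at B3LYP-D3(BJ)/def2-SVP; with the median added the sum reads 26.3 kcal/mol and misses by 0.1 kcal/mol: within the allowance.

This step belongs to the 201 steps counted.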